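The forecaster's first thought, on seeing the ester and its three fragments side by side, is that the products should set the character of this step. Let us put the starting material on the board: `C[CH:6]([OH:8])[O:4][C:7](=O)[CH2:5]C`. The carbon C6 carries a methyl group, a hydroxyl group through O8, the hydrogen H6 and the ester oxygen O4. On the other side of O4 sits the carbonyl carbon C7, and C7 is joined to the methylene carbon C5 of an ethyl group. What has to happen is written in the reaction itself: `C[CH:6]([OH:8])[O:4][C:7](=O)[CH2:5]C>>[H]/[O+:8]=[C-:6]/C.C[CH3:5].O=[C:7]=[O:4]`. H6 leaves C6 and ends on C5, C5 comes away from C7, and C6 comes away from O4. We are left with ethane, with carbon dioxide, and with a fragment in which C6 keeps only its methyl group and O8.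

Now the reasoning from the drawings alone. The forecaster reasoned that cutting C5 away from C7 should leave a carbanion-like carbon. It thought that this carbon would have to take a hydrogen from another carbon, and it judged that to be an unfavourable motion. In the forecaster's view H6 should be reluctant to leave and C5 should be a poor place for it to land. The forecaster argued that C6 would end as a carbene with only its hydroxyl oxygen to help it, and that such a product should be costly. The forecaster concluded that the barrier should lie above that of an ordinary ester elimination. For the geometry, the forecaster inferred that a poor product should pull the transition state toward the product side. It expected C5-C7 to be stretched toward rupture there, and it expected H6 to have moved away from C6 with C6-H6 lengthened.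

We turn to the saddle point itself. In the optimised structure the reacting atoms form a ring of five atoms: C6, H6, C5, C7 and O4. The hydrogen is our starting question. At the outset we find C6-H6 measuring 1.10 Å at the reactant end of the path, and at the saddle point the calculation gives C6-H6 measuring 1.33 Å at the transition state. The forecast of 1.45 Å for C6-H6 came out 0.12 Å too long, which counts as a hit. On the receiving side the structure has C5-H6 measuring 1.48 Å.

Next comes the carbon-carbon bond. We begin from C5-C7 measuring 1.53 Å at the reactant end of the path and arrive at C5-C7 measuring 2.40 Å at the transition state. On this distance, the forecast of 2.15 Å for C5-C7 came out 0.25 Å too short. The remaining bond of the ring to ask about is the one from C6 to the ester oxygen, for which the optimised geometries show C6-O4 measuring 1.43 Å at the reactant end of the path and C6-O4 measuring 2.24 Å at the transition state.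

Lengths of different kinds of bond are awkward to set against each other, and bond orders give us a common scale. A word on conventions: charges are IAO charges and bond orders are Wiberg bond orders in the IAO basis, at B3LYP-D3(BJ)/def2-SVP. For the two heavy-atom bonds, C6-O4 has made 86% of its change in bond order at the transition state, and C5-C7 has made 76% of its change in bond order. For the hydrogen, C6-H6 has made 42% of its change in bond order, and C5-H6 has made 40% of its change in bond order. Along the path itself, along the path C6-O4 changes before C6-H6, and along the path C6-H6 and C5-H6 change together. Over the whole ring, on average the four forming and breaking bonds stand at 61% of their change in bond order at the transition state. As to where the saddle point lies, the blind forecast that the transition state would be late holds: the transition state is late.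

What is left is the height. For the energies, unless something else is named, an energy here is an electronic energy at ωB97M-V/def2-TZVP on geometries from B3LYP-D3(BJ)/def2-SVP in the gas phase, and a barrier is counted from the minimum at the reactant end of the path. The products at the end of the path come with a 40.0 kcal/mol reaction energy in electronic energy between the minima at the two ends of the path at ωB97M-V/def2-TZVP//B3LYP-D3(BJ)/def2-SVP in the gas phase. The climb from the ester comes out as a 91.4 kcal/mol barrier in electronic energy above the minimum at the reactant end of the path at ωB97M-V/def2-TZVP//B3LYP-D3(BJ)/def2-SVP in the gas phase. The blind forecast of 78.0 kcal/mol for the barrier in electronic energy above the minimum at the reactant end of the path at ωB97M-V/def2-TZVP//B3LYP-D3(BJ)/def2-SVP in the gas phase came out 13.4 kcal/mol too low.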